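The drawing `C[C@@H:5]1[CH:4]=[C:7](C(F)(F)F)[CH2:3][O:1][C:8]1=O>>C/[CH:5]=[CH:4]\[C:7](C(F)(F)F)=[CH2:3].O=[C:8]=[O:1]` puts a methyl group and one hydrogen on the stereocentre C5, next to the carbonyl carbon C8, and a trifluoromethyl group on the alkene carbon C7.

The step drawn here, read from left to right, is a retro-hetero-Diels-Alder loss of carbon dioxide from a 3,6-dihydro-2-pyranone to a diene.

The reactant is a six-membered ring of C5, C4, C7, C3, O1 and C8. C3 is a methylene group between C7 and the ring oxygen O1. C8 is bound to O1 and carries a carbonyl oxygen outside the ring. The ring double bond joins C4 and C7, and C4 bears one hydrogen. Two bonds break, C5-C8 and C3-O1, and the ring opens into two molecules. C4-C7 drops to a single bond. C5-C4 rises to a double bond, C7-C3 rises to a double bond, and O1-C8 rises to a double bond. In the new diene `[CH2:3]=[C:7](/[CH:4]=[CH:5]\C)C(F)(F)F`, C3 is a methylene end, C7 keeps the trifluoromethyl group, and the methyl group on C5 stands cis to C7 across C5-C4. C8 and O1 end up in carbon dioxide, `O=C=O`.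

In this class one molecule passes through the saddle point; level, geometries and harmonic frequencies: B3LYP-D3(BJ)/def2-SVP, gas phase; both barriers count from the reactant at its lowest located minimum.

Vibrations keep half a quantum each even at absolute zero: the zero-point energy; its change on the way to the saddle point goes into the barrier.

A correction of -2.6 kcal/mol leads from this step's barrier of 47.0 kcal/mol in electronic energy to 44.4 kcal/mol with zero-point energy.

In the 491 steps counted for this class the median correction is -2.5 kcal/mol, four in five from -2.8 kcal/mol to -2.1 kcal/mol; this step's correction lies inside that range.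

For a further step of the class: its electronic barrier less 2.5 kcal/mol, margin 0.4 kcal/mol: enough in at least four of five counted steps.

Applied here the rule yields 44.5 kcal/mol, the calculation 44.4 kcal/mol; that leaves 0.1 kcal/mol, which is inside the margin.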